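In `COC(OC)[C:10](=[O:7])[CH:8]=[C:4]=[O:6].C[C:1]#[CH:9]>>COC(OC)[c:10]1[o:7][cH:9][c:1](C)[c:4](=[O:6])[cH:8]1`, two bonds have to be made, O7-C9 and C4-C1. As drawn, from left to right, this step is a [4+2] cycloaddition of an alpha-oxoketene with an alkyne to a 4H-pyran-4-one. No bond is drawn as broken outright; the remaining changes are changes of order between atoms that stay joined.

The alpha-oxoketene is `COC(OC)[C:10](=[O:7])[CH:8]=[C:4]=[O:6]`. Its chain runs O7, C10, C8, C4, O6. O7 is the oxygen of a ketone carbonyl at C10, C8 carries one hydrogen and links C10 to C4, and C4 is the ketene carbon, double-bonded to both C8 and O6 and bearing no other group. C10 carries the dimethoxymethyl group, a carbon with two methoxy groups and one hydrogen, and this group stays on C10 through the step. The alkyne is `C[C:1]#[CH:9]`. C9 is its terminal carbon and bears one hydrogen; C1 is its internal carbon and bears the methyl group. Each new bond joins one end of the alkyne to one end of the four-atom stretch O7, C10, C8, C4.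

The product is `COC(OC)[c:10]1[o:7][cH:9][c:1](C)[c:4](=[O:6])[cH:8]1`. Reading its ring atom by atom gives O7, C9, C1, C4, C8, C10 and back to O7, a six-membered ring. O7, once the carbonyl oxygen, is now the ring oxygen, joined to C10 and to C9. The hydrogen-bearing end of the alkyne has thus gone to oxygen, and the methyl-bearing end to the ketene carbon. C9 keeps its hydrogen and C1 its methyl group in the product. In the ring as drawn, the methyl group on C1 stands next to C4, which holds the ring carbonyl, and the dimethoxymethyl group on C10 stands next to O7 and to C8, which keeps its hydrogen.

With the ring written in alternating bonds, O7-C10 drops to a single bond, C8-C4 drops to a single bond, C9-C1 drops from a triple to a double bond, and C10-C8 rises to a double bond. C4-O6 is drawn double in the ketene and double in the product.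

At B3LYP-D3(BJ)/def2-SVP in the gas phase: electronic energies, counted from the complex of the two partners; a bond's progress is the share made of its change in Wiberg bond order between the path's two ends. This step's barrier is 21.9 kcal/mol and its reaction energy -56.6 kcal/mol. The saddle point in numbers: O7-C9 2.17 Å (bond order 0.21) and C4-C1 2.12 Å (bond order 0.32). On the mean the two forming bonds have come 25% of their way at the saddle point; the 244 steps of its class computed alike show a median of 24%, eight of ten between 15% and 27%: this step lies inside that span. Up to a reaction energy of -58.4 kcal/mol, their median, these steps make up the more downhill half, with saddle points at a median of 23%; the other half at 25%: in this class the bonds have come less far at the saddle points of the more downhill steps; this step is of the less downhill half. Three classes computed alike, in the order of their median reaction energies, each with that median and with the median of how far the bonds have come at its saddle points: this step's class, 244 steps: -58.4 kcal/mol, 24%; a transfer of two hydrogens from formic acid to a carbonyl group, drawn as one step, 131 steps: -17.1 kcal/mol, 42%; a retro-hetero-Diels-Alder loss of carbon dioxide from a 3,6-dihydro-2-pyranone to a diene, 494 steps: -0.4 kcal/mol, 53%. Of every 100 steps of this step's class 0 have the bond in O7-C9's place further along at the saddle point, 67 the one in C4-C1's place, and in 33 the two are level or no call can be made; for this step no call can be made. A next step of this step's class has 9 points to allow for around the class's median: eight of ten or more of its steps keep within that; less far the more downhill that next step is.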